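`O=c1o[cH:1][cH:5][cH:2][cH:4]1.COC(OC)[CH:9]=[CH2:6]>>COC(OC)[C@H:9]1[C@@H:4]2C(=O)O[C@@H:1]([CH:5]=[CH:2]2)[CH2:6]1`

`O=c1o[cH:1][cH:5][cH:2][cH:4]1.C1CC1[CH:9]=[CH2:6]>>O=C1O[C@@H:1]2[CH:5]=[CH:2][C@H:4]1[C@@H:9](C1CC1)[CH2:6]2`

The two reactions drawn here belong to one class: read from left to right, each is a Diels-Alder reaction of a 2-pyrone with an alkene.

The single change between the two structures is the group on C9 of the alkene: in the dimethoxymethyl member it is a carbon bearing one hydrogen and two methoxy groups, and in the cyclopropyl member it is a three-membered carbon ring. This group stands directly on a reacting atom: C9 gains a bond in the reaction. The other alkene carbon, C6, is an unsubstituted methylene end. The partner of both alkenes is the same pyrone, a six-membered ring of five carbons and one oxygen, with a carbonyl group on one ring carbon. Its ring oxygen links the carbonyl carbon to C1, and its diene runs through C4, C2, C5 and C1, with C4 bonded to the carbonyl carbon. In both members two bonds form, C4-C9 and C1-C6, and no bond breaks. C4-C2, C5-C1 and C9-C6 each drop to a single bond, and C2-C5 rises to a double bond. Each product is a bridged bicyclic lactone with C1 and C4 as bridgeheads. Three two-atom bridges join them: C2-C5, C9-C6 with the group on C9, and the ring oxygen with the carbonyl carbon.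

A gap is called only where it is larger than 1.0 kcal/mol; each structure is the one optimised in the gas phase, with the solvent model added by a single-point calculation; electronic energy and the level B3LYP-D3(BJ)/def2-SVP apply to every barrier here; for either member a barrier is the height above the separated molecules.

In the gas phase one finds a barrier of 14.6 kcal/mol for the dimethoxymethyl member and of 16.4 kcal/mol for the cyclopropyl member; between the two lies a gap of 1.8 kcal/mol, the dimethoxymethyl member being the lower.

The barriers in a conductor-like polarizable continuum model of toluene are 14.8 kcal/mol for the dimethoxymethyl member and 16.5 kcal/mol for the cyclopropyl member; the gap is 1.7 kcal/mol, and the lower barrier is the dimethoxymethyl member's.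

The barriers move by +0.2 kcal/mol for the dimethoxymethyl member and by +0.1 kcal/mol for the cyclopropyl member between the gas phase and the conductor-like model of toluene; the cyclopropyl member's barrier less the dimethoxymethyl member's makes a gap of +1.8 kcal/mol before the change and of +1.7 kcal/mol after, a move of 0.1 kcal/mol.

Among 183 counted pairs that 132 reactions of the class form, 0.3 kcal/mol is the median size of a barrier's move and 0.3 kcal/mol that of a gap's; eight of ten gaps move by 0.6 kcal/mol or less; 132 of the pairs have a gap that is called in the gas phase: in the conductor-like model of toluene the order is kept in 124 of these, turned round in none and too close to call in 8; this pair is one of those counted.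

Where a further pair of the class comes in, the estimate of the gap in the conductor-like model of toluene is the gap in the gas phase, to within 0.6 kcal/mol in eight cases of ten; a barrier by itself moves by 0.3 kcal/mol in the median, no further than a gap (0.3 kcal/mol); these numbers are on the change of medium alone, not on how true the continuum model is.

With 0.1 kcal/mol, the move of this pair's gap lies within the allowance of 0.6 kcal/mol; the dimethoxymethyl member has the lower barrier in the gas phase and in the conductor-like model of toluene alike: the order holds.

How often such an estimate holds was counted on some computed cases of the class; for further cases it may hold less often.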